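`[CH3:8][OH:6].COC[C:3](c1ccco1)=[O:2]>>[CH2:8]=[O:6].COC[C@H:3](c1ccco1)[OH:2]`

`[CH3:8][OH:6].COC[C:3](CC(C)C)=[O:2]>>[CH2:8]=[O:6].COC[C@H:3](CC(C)C)[OH:2]`

The two reactions shown share their class: either one, taken from left to right as drawn, is an uncatalysed transfer of two hydrogens from an alcohol to a carbonyl group.

One group is all that separates the two structures: the 2-furyl member carries a 2-furyl group on C3, and the isobutyl member carries an isobutyl group there. On the left-hand side of each reaction stand methanol and a ketone, with C3 as the carbonyl carbon and O2 as the carbonyl oxygen. In methanol, H8 is bonded to C8 and H6 to O6. On the right-hand side of each reaction stand formaldehyde and a secondary alcohol. The right-hand side has two bonds that the left-hand side lacks: H8-C3 and H6-O2. Two bonds of the left-hand side are gone: H8-C8 and O6-H6. C3-O2 drops to a single bond, and C8-O6 rises to a double bond. The changed group sits directly on C3 on both sides, on an atom whose bonds change: on the left it is attached to the carbonyl carbon, on the right to the carbon that bears H8 and the hydroxyl oxygen O2. The 2-furyl group is a five-membered ring of four carbons and one oxygen, joined through the carbon beside that oxygen. The isobutyl group is an open chain of four carbons, joined through its methylene end.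

What is compared throughout is the electronic reaction energy at B3LYP-D3(BJ)/def2-SVP; structures are not part of the comparison: reactants and products are the gas-phase ones in both media; either member's reaction energy is a difference between the separate, relaxed molecules of the two sides: right-hand side less left-hand side; a difference of 1.0 kcal/mol or less is too close to call; above that, the lower reaction energy is the more negative or less positive one.

For the reaction energy in the gas phase the calculation returns 8.4 kcal/mol for the 2-furyl member and 5.8 kcal/mol for the isobutyl member; the difference comes to 2.6 kcal/mol, and the lower value belongs to the isobutyl member.

The 2-furyl member's reaction energy in a conductor-like polarizable continuum model of toluene amounts to 9.3 kcal/mol, the isobutyl member's to 6.6 kcal/mol; the isobutyl member's reaction energy is the lower of the two, by 2.7 kcal/mol.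

Run the isobutyl member's reaction forwards and the 2-furyl member's backwards, on paper: the energy of that exchange is the isobutyl member's reaction energy less the 2-furyl member's.

Putting the conductor-like model of toluene in place of the gas phase shifts the 2-furyl member's reaction energy by +0.9 kcal/mol and the isobutyl member's by +0.8 kcal/mol; that takes the difference from -2.6 kcal/mol to -2.7 kcal/mol: a change of 0.1 kcal/mol.

From 215 reactions of this class 242 pairs were formed and counted: 0.3 kcal/mol is the median size of a difference's change, 0.5 kcal/mol that of a reaction energy's shift; in eight pairs out of ten the change is 0.6 kcal/mol or less; 153 pairs can be ranked in the gas phase, and in the conductor-like model of toluene the ranking is unchanged in 146, reversed in none and lost, as too close, in 7; this pair is part of that count.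

If the pair is a new one of this class, take the difference in the conductor-like model of toluene to be its value in the gas phase: within 0.6 kcal/mol of that value eight times out of ten; of the 153 ranked pairs the ranking survives in 146; for a single reaction energy the median shift is 0.5 kcal/mol, above the difference's 0.3 kcal/mol yet under two times that; the accuracy of the continuum model is not what these counts test.

In this pair the difference changes by 0.1 kcal/mol, within the rule's 0.6 kcal/mol; the ranking is the same both times: the isobutyl member lies lower in the gas phase and in the conductor-like model of toluene.

How often such an estimate holds was counted on some computed cases of the class; for further cases it may hold less often.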